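For `C[N+:1](=[CH2:6])[C-:9](C(=O)CC#N)[C:8](CC#N)=[O:5]>>C[N:1]1[CH2:6][O:5][C:8](CC#N)=[C:9]1C(=O)CC#N`, the bonds to make and break, by label: C6-O5 forms, N1-C6 drops to a single bond, C8-O5 drops to a single bond, and C9-C8 rises to a double bond.

The step drawn here, read from left to right, is a ring closure of an acyl azomethine ylide to a 4-oxazoline.

On the left stands the open-chain ylide, one molecule with two formal charges: plus on N1, minus on C9. N1 is double-bonded to the methylene carbon C6, and C9 is singly bonded to the carbonyl carbon C8, whose oxygen is O5. The atoms C6, N1, C9, C8 and O5 make a chain of five with C6 and O5 at its ends, so the new bond between those ends closes a five-membered ring.

On the right stands that ring compound, one neutral molecule with no formal charges. The oxygen O5 now links C6 and C8.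

As for what sits at the reacting atoms, N1 bears a methyl group and C6 bears two hydrogens. In the ylide, C9 bears two identical cyanoacetyl groups. One of them supplies C8 and O5 to the ring, which leaves its cyanomethyl group on C8 in the product. The other stands on C9 on both sides of the arrow as a carbonyl group outside the ring.

Both reaction energies are differences between the reactant and the product, each at its lowest located minimum, product side less reactant side; throughout this class one molecule becomes another; everything here is at B3LYP-D3(BJ)/def2-SVP in the gas phase, the geometries and harmonic frequencies too.

For this step the calculation gives a reaction energy of -7.0 kcal/mol in electronic energy and of -5.8 kcal/mol with zero-point energy: its correction is +1.2 kcal/mol.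

The correction is a change in zero-point energy, the energy that every vibration keeps even at absolute zero: as many molecules leave as entered, and what changes is how stiff the vibrations are.

Leaving the class aside and counting all 17,607 computed steps in which one molecule becomes another, none larger than 26 non-hydrogen atoms, the correction has a median of 0.0 kcal/mol, and four in five lie between -0.9 kcal/mol and +1.9 kcal/mol; so the rule by the count of molecules reads, for a step of no known class: its electronic reaction energy unchanged, with 1.9 kcal/mol as the margin.

Counting this class alone, 55 steps give a median correction of +1.1 kcal/mol, four in five between +0.9 kcal/mol and +1.3 kcal/mol; this step's own correction lies inside that range.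

The class's rule gives a further step's reaction energy with zero-point energy as its electronic reaction energy plus 1.1 kcal/mol, and its margin is 0.2 kcal/mol, that range's farthest reach from its median, which covers at least four in five of the counted steps; a margin here is on the correction alone, not on the reaction energy's own accuracy.

On this step the rule by the count of molecules adds nothing: -7.0 kcal/mol against -5.8 kcal/mol computed, 1.2 kcal/mol apart, inside the count's margin of 1.9 kcal/mol.

Worked with the class's median, -7.0 kcal/mol plus 1.1 kcal/mol comes to -5.9 kcal/mol, which lies 0.1 kcal/mol from the computed -5.8 kcal/mol, inside the class's margin of 0.2 kcal/mol; the nearer estimate is the class's.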